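Take the reaction as drawn: `c1csc([C:8]#[N+:3][O-:5])c1.CS[CH:1]=[CH2:9]>>CS[C@@H:1]1[O:5][N:3]=[C:8](c2cccs2)[CH2:9]1`. C8 carries a thiophene ring and is bonded to N3, and N3 carries O5. C1 carries a sulfur atom with a methyl group on it, while its neighbour C9 carries only hydrogens. As drawn, from left to right, this step is a 1,3-dipolar cycloaddition of a nitrile oxide to an alkene. The drawing requires two new bonds: C8-C9 forms and O5-C1 forms. C9-C1 drops to a single bond, C8-N3 drops from a triple to a double bond, and C1, O5, N3, C8 and C9 end up in a five-membered ring.

What does a careful reader still need to know? How high is the saddle point between the two molecules, how far down do the products lie, and how much of each answer belongs to the level chosen?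

Here the level is B3LYP-D3(BJ)/def2-SVP in the gas phase, energies are told in electronic energy and a barrier is measured from the separated molecules, save where something else is named. The saddle point and the minima on both sides were optimised there, and every other level below is a single point on those structures.

The first thing to demand is the barrier itself. The calculation finds a barrier that comes to 5.8 kcal/mol above the separated molecules, in electronic energy at B3LYP-D3(BJ)/def2-SVP in the gas phase. And what separates the two sides? The answer here is a reaction energy of -45.2 kcal/mol between the separate, relaxed molecules of the two sides, in electronic energy at B3LYP-D3(BJ)/def2-SVP in the gas phase.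

Can either figure be quoted without its level? The test is to keep the structures and change the level, one functional after another. The next entry is a barrier that comes to 11.0 kcal/mol above the separated molecules, in electronic energy at B3LYP/6-31G(d)//B3LYP-D3(BJ)/def2-SVP in the gas phase. How large is the gap to the geometry's own level? With B3LYP-D3(BJ)/def2-SVP as the reference, B3LYP/6-31G(d)//B3LYP-D3(BJ)/def2-SVP gives a barrier, counted from the separated molecules, that is 5.2 kcal/mol higher, in electronic energy in the gas phase. For the two sides, the same structures yield a reaction energy of -43.1 kcal/mol between the separate, relaxed molecules of the two sides, in electronic energy at B3LYP/6-31G(d)//B3LYP-D3(BJ)/def2-SVP in the gas phase.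

What does another functional make of this saddle point? One answer is a barrier that comes to 6.4 kcal/mol above the separated molecules, in electronic energy at PBE0-D3(BJ)/def2-SVP//B3LYP-D3(BJ)/def2-SVP in the gas phase. Again the sceptic asks for the gap. With B3LYP-D3(BJ)/def2-SVP as the reference, PBE0-D3(BJ)/def2-SVP//B3LYP-D3(BJ)/def2-SVP moves the barrier, counted from the separated molecules, by no more than 0.6 kcal/mol, in electronic energy in the gas phase: the two values count as about the same. The two sides then stand at a reaction energy of -51.8 kcal/mol between the separate, relaxed molecules of the two sides, in electronic energy at PBE0-D3(BJ)/def2-SVP//B3LYP-D3(BJ)/def2-SVP in the gas phase.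

A third functional remains to be tried. It brings a barrier that comes to 9.4 kcal/mol above the separated molecules, in electronic energy at M06-2X/6-31G(d)//B3LYP-D3(BJ)/def2-SVP in the gas phase. And against the reference? With B3LYP-D3(BJ)/def2-SVP as the reference, M06-2X/6-31G(d)//B3LYP-D3(BJ)/def2-SVP gives a barrier, counted from the separated molecules, that is 3.6 kcal/mol higher, in electronic energy in the gas phase. Its figure for the two sides is a reaction energy of -56.2 kcal/mol between the separate, relaxed molecules of the two sides, in electronic energy at M06-2X/6-31G(d)//B3LYP-D3(BJ)/def2-SVP in the gas phase.

The final two levels share one functional and differ in basis set. What does each say? The first of them assigns a barrier that comes to 10.4 kcal/mol above the separated molecules, in electronic energy at ωB97X-D/def2-SVP//B3LYP-D3(BJ)/def2-SVP in the gas phase. Its gap needs stating too. With B3LYP-D3(BJ)/def2-SVP as the reference, ωB97X-D/def2-SVP//B3LYP-D3(BJ)/def2-SVP gives a barrier, counted from the separated molecules, that is 4.6 kcal/mol higher, in electronic energy in the gas phase. Between the two sides it places a reaction energy of -51.2 kcal/mol between the separate, relaxed molecules of the two sides, in electronic energy at ωB97X-D/def2-SVP//B3LYP-D3(BJ)/def2-SVP in the gas phase. The second assigns a barrier that comes to 10.9 kcal/mol above the separated molecules, in electronic energy at ωB97X-D/6-311+G(d,p)//B3LYP-D3(BJ)/def2-SVP in the gas phase, and for the two sides it places a reaction energy of -49.5 kcal/mol between the separate, relaxed molecules of the two sides, in electronic energy at ωB97X-D/6-311+G(d,p)//B3LYP-D3(BJ)/def2-SVP in the gas phase. One gap is left to state. With B3LYP-D3(BJ)/def2-SVP as the reference, ωB97X-D/6-311+G(d,p)//B3LYP-D3(BJ)/def2-SVP gives a barrier, counted from the separated molecules, that is 5.1 kcal/mol higher, in electronic energy in the gas phase.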